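Trust only what is drawn: `N#CC/[N:4]=[CH:7]/[C:6]1=[C:3]([CH3:2])CCCC1>>N#CC[NH:4]/[CH:7]=[C:6]1/CCCC[C:3]1=[CH2:2]`. The left-hand structure holds one six-membered ring of carbon atoms with a double bond in it. C3, one end of that double bond, carries the methyl carbon C2, and C2 bears H2. C6, the other end, carries the imine carbon C7. C7 is doubly bonded to N4, and N4 carries a cyanomethyl group. As drawn, from left to right, this step is a [1,5] sigmatropic shift of hydrogen from a methyl group, cis to the imine carbon and facing the lone pair of nitrogen, to the nitrogen of a 1-azadiene, giving a dienamine. Which bonds must change? H2-N4 forms and H2-C2 breaks. On the right-hand side C2-C3 and C6-C7 are drawn double, while C3-C6 and C7-N4 are drawn single.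

From these structures the forecaster reasoned that the shift would run in one concerted event through one cyclic transition state with no intermediate. The forecaster argued that H2-C2 would have to stretch considerably before N4 could take over. It reasoned that this stretching and the reorganising double bonds would be what the barrier pays for. The forecaster thought the methyl carbon would be the poorer partner for the hydrogen, so it reasoned that H2-C2 would lead over H2-N4. The transition state was expected to sit around the middle of the path.

Each of those claims can be put to the calculation. Here the level is B3LYP-D3(BJ)/def2-SVP in the gas phase, energies are told in electronic energy and a barrier is measured from the minimum at the reactant end of the path, save where something else is named. The bond orders are of Wiberg's kind, in the IAO basis. How many stages lie between the two ends? The blind forecast that the path would run in one stage holds: the path runs in one stage. Where does the transition state lie? 42% of the stretch of the path in which the bonds change lies before the transition state. The blind forecast that the transition state would be central holds: judged by how far the bond changes have come at the transition state, 51% on average (under 40% early, over 60% late), the transition state is central; the per cent of the stretch says where it lies on the way, which is another measure.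

Look at C2 and N4. What holds H2 between them at the top of the climb? The point at 42% of the stretch of the path in which the bonds change has an electronic energy at B3LYP-D3(BJ)/def2-SVP in the gas phase of 26.4 kcal/mol above the minimum at the reactant end of the path, with 1.32 Å for H2-N4 (bond order 0.45), 1.40 Å for H2-C2 (0.44). Do H2-C2 and H2-N4 change together, or one after the other? H2-C2 is half changed at 41% of the stretch of the path in which the bonds change, and H2-N4 is half changed at 42% of that stretch. The blind forecast that H2-C2 would change before H2-N4 along the path stays open: the calculation does not settle it.

How high is the climb to the saddle point? The calculation gives a 30.3 kcal/mol barrier at ωB97M-V/def2-TZVP//B3LYP-D3(BJ)/def2-SVP in the gas phase, in electronic energy, above the minimum at the reactant end of the path. Beside it stands a 26.4 kcal/mol barrier at B3LYP-D3(BJ)/def2-SVP in the gas phase, in electronic energy, above the minimum at the reactant end of the path. The blind forecast of 32.0 kcal/mol for the barrier in electronic energy above the minimum at the reactant end of the path at B3LYP-D3(BJ)/def2-SVP in the gas phase proved 5.6 kcal/mol too high.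

What has become of H2 further along, on the side of N4? The point at 76% of the stretch of the path in which the bonds change has an electronic energy at B3LYP-D3(BJ)/def2-SVP in the gas phase of 14.6 kcal/mol above the minimum at the reactant end of the path, with 1.04 Å for H2-N4 (bond order 0.79), 1.80 Å for H2-C2 (0.09). The path goes on beyond the point at 76% of that stretch: the energy there is still 10.6 kcal/mol above the minimum at the product end of the path. The step comes out at a 4.0 kcal/mol reaction energy at B3LYP-D3(BJ)/def2-SVP in the gas phase, in electronic energy, between the minima at the two ends of the path.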